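`N[C:8](O)=[CH2:5].C[C:2](=O)[NH2:3]`

Notes to self on this step: at the saddle point the reacting atoms form a ring of four atoms, C2, N3, C5 and C8. Start from the structures. `N[C:8](O)=[CH2:5]` has C8 carrying an amino group and a hydroxyl group, with a double bond to the methylene carbon C5. `C[C:2](=O)[NH2:3]` has C2 as its carbonyl carbon, carrying a methyl group, the oxygen and the amino nitrogen N3. Going to `C[C:2](=O)[C:8](N)(O)[CH2:5][NH2:3]`, two bonds form, C2-C8 and N3-C5. C2-N3 breaks, and C8-C5 drops to a single bond. So the nitrogen moves from C2 to C5, while C2 keeps its methyl group and its oxygen and ends up on C8.

The saddle point and the minima on both sides were optimised at B3LYP-D3(BJ)/def2-SVP in the gas phase. Every other level here is a single point on those geometries. Open questions: how high is the barrier at the geometry's own level, what does each other level give, and how far apart are the numbers?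

For the energies, unless something else is named, an energy here is an electronic energy at B3LYP-D3(BJ)/def2-SVP in the gas phase, and a barrier is counted from the separated molecules. The geometry's own level gives a 56.1 kcal/mol barrier in electronic energy above the separated molecules at B3LYP-D3(BJ)/def2-SVP in the gas phase. Taking the dispersion term away leaves a 62.9 kcal/mol barrier in electronic energy above the separated molecules at B3LYP/def2-SVP//B3LYP-D3(BJ)/def2-SVP in the gas phase. The next single point gives a 61.7 kcal/mol barrier in electronic energy above the separated molecules at M06-2X/def2-TZVP//B3LYP-D3(BJ)/def2-SVP in the gas phase. The last one gives a 60.7 kcal/mol barrier in electronic energy above the separated molecules at ωB97M-V/def2-TZVP//B3LYP-D3(BJ)/def2-SVP in the gas phase.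

Now the shifts, in the same order, starting with the dispersion term. At B3LYP-D3(BJ)/def2-SVP, in electronic energy, the D3(BJ) dispersion term lowers the barrier, counted from the separated molecules, by 6.8 kcal/mol. Next, going from B3LYP-D3(BJ)/def2-SVP to M06-2X/def2-TZVP//B3LYP-D3(BJ)/def2-SVP, in electronic energy in the gas phase, raises the barrier, counted from the separated molecules, by 5.6 kcal/mol. And last, going from B3LYP-D3(BJ)/def2-SVP to ωB97M-V/def2-TZVP//B3LYP-D3(BJ)/def2-SVP, in electronic energy in the gas phase, raises the barrier, counted from the separated molecules, by 4.6 kcal/mol.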